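How high is the barrier of this step, and how long are its two new bonds at the saddle point: `c1cc2[nH]c(c(c(c2cc1)-c1ccccc1)C(/[CH:5]=[CH:3]/c1[nH]c2ccccc2n1)=O)=O.[CH:6]1[CH:2]=[CH:4]C[CH:1]=1>>c1cccc2nc([nH]c12)[C@@H:3]1[C@H:4]2C[C@@H:1]([C@H:5]1C(=O)c1c([nH]c3c(c1-c1ccccc1)cccc3)=O)[CH:6]=[CH:2]2`?

The forecaster thought that the ketone would be the main activating group on the alkene. It reasoned that C3 should be the most electrophilic alkene position because it stood beta to the carbonyl. The forecaster expected C3-C4 to be the shorter of the two contacts at the transition state, with C5-C1 the longer. The forecaster also thought that the benzimidazole ring on C3 would oppose this bias to a degree. It reasoned that the ring would pull some polarization toward C5. That ring would also discourage a very short contact at C3. The forecaster concluded that the difference between the two distances should be moderate rather than extreme.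

Then came the barrier. The forecaster reasoned that a simple enone adding to cyclopentadiene should be a fairly easy reaction. It argued that this alkene was disubstituted and that conjugation with the benzimidazole ring would be partly given up as C3 pyramidalized. The forecaster assumed that the ketone would be twisted against the quinolinone ring, which might limit its activation. It expected the large substrate to bind cyclopentadiene well through dispersion, and it reasoned that this binding would be only partly retained at the transition state. That loss should raise the apparent barrier. The forecaster had the structures, the changing bonds, the method and what was asked, and no number.

Now let us take the drawing itself, slowly. The drawing shows a Diels-Alder reaction. On the left stand the substrate and the cyclopentadiene. In the substrate, C5 carries the ketone carbon and C3 carries the benzimidazole ring. Two bonds form, C3-C4 and C5-C1. C5-C3 falls to a single bond. C4-C2 and C6-C1 drop to single bonds as well, and C2-C6 becomes double.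

With that in front of us, we can go through the calculation one item at a time. The neural network potential OrbMol v2 gave both geometries and energies. The potential imitates ωB97M-V with def2-TZVPD. Energies and geometries both include a correction from a small network trained on similar steps at the potential's target DFT level. Throughout, values are gas-phase electronic energy, counted from the complex of both partners.

Your first question was the height. The calculation shows a 15.0 kcal/mol barrier. The blind forecast of 18.0 kcal/mol for the barrier turned out 3.0 kcal/mol too high. For the overall step there is an energy change of -28.7 kcal/mol between the path's two minima. Just one starting arrangement and conformer of the partners was followed.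

Next, look at the bonds themselves. Here, GFN2-xTB gave charges and Wiberg bond orders. The two new bonds stand at a C3-C4 bond order of 0.34 in the transition structure and a C5-C1 bond order of 0.21. The alkene of the substrate shows a C5-C3 bond order of 1.44. In the ring of the cyclopentadiene we find a C4-C2 bond order of 1.45, a C2-C6 bond order of 1.36 and a C6-C1 bond order of 1.54.

That leaves your second question, the distances. For comparison, the finished bonds show a C3-C4 length of 1.55 Å at the product end of the path and a C5-C1 distance of 1.58 Å at the path's product end. The optimised saddle point shows C3-C4 measuring 2.12 Å. The guess of 2.15 Å for C3-C4 proved 0.03 Å too long. The second new bond shows C5-C1 at 2.40 Å in the transition structure. The forecast of 2.40 Å for C5-C1 proved right to the printed digit. The carbonyl group on the alkene lies away from the diene (exo), and the other approach is not told here.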